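`Br[C:6]#[N+:9][O-:4].C[C:1](C)=[S:2]>>C[C:1]1(C)[O:4][N:9]=[C:6](Br)[S:2]1`

`Br[C:6]#[N+:9][O-:4].C[C:1](c1ncco1)=[S:2]>>C[C@:1]1(c2ncco2)[O:4][N:9]=[C:6](Br)[S:2]1`

The pair shown is made of two reactions of a single class: from left to right as drawn, a 1,3-dipolar cycloaddition of a nitrile oxide to a thiocarbonyl group each time.

One swap separates the two drawings: where the methyl member has a methyl group on C1, the oxazol-2-yl member has an oxazol-2-yl ring, joined through the ring carbon that lies between its nitrogen and its oxygen. C1 carries one further methyl group in both members. Left-hand side, each time: two separate molecules. One is the same nitrile oxide in both members, a chain of bromine, C6, N9 and O4, with a triple bond C6-N9, a formal positive charge on N9 and a formal negative charge on O4. The other is the thiocarbonyl partner, with S2 double-bonded to C1. Right-hand side, each time: one molecule, a five-membered ring running C1, O4, N9, C6, S2 and closing back on C1. Two bonds form, the same two in both members: C6-S2 and O4-C1. C6-N9 is a double bond on the right-hand side, S2-C1 drops to a single bond, and the formal charges on N9 and O4 are gone. The changed group sits directly on C1, an atom whose bonds change: on the thiocarbonyl carbon at the left, on the ring carbon between O4 and S2 at the right.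

Which member has the lower, that is the more negative, reaction energy is said only for differences above 1.0 kcal/mol; for both members the reaction energy is taken between the separate, relaxed molecules of the two sides, right-hand side less left-hand side; the four reaction energies are electronic energies, computed at B3LYP-D3(BJ)/def2-SVP; reactants and products keep their gas-phase structures, and the solvent model is applied to these in a single-point calculation.

The methyl member's reaction energy in the gas phase amounts to -46.4 kcal/mol, the oxazol-2-yl member's to -40.5 kcal/mol; the two differ by 5.9 kcal/mol, with the methyl member the lower.

The methyl member has a reaction energy of -45.4 kcal/mol in a conductor-like polarizable continuum model of toluene, the oxazol-2-yl member one of -39.3 kcal/mol: a difference of 6.1 kcal/mol, and the methyl member lies lower.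

Subtracting the methyl member's reaction energy from the oxazol-2-yl member's gives the energy of a formal exchange: the oxazol-2-yl member's reaction forwards, the methyl member's backwards.

Between the gas phase and the conductor-like model of toluene the shifts in reaction energy are +1.0 kcal/mol for the methyl member, +1.2 kcal/mol for the oxazol-2-yl member; that takes the difference from +5.9 kcal/mol to +6.1 kcal/mol: a change of 0.2 kcal/mol.

For 83 pairs from 59 reactions of the class, one reaction energy shifts by 1.0 kcal/mol and a pair's difference by 0.1 kcal/mol (median sizes); in eight pairs out of ten the difference changes by 0.5 kcal/mol at most; ranking is possible in the gas phase for 55 pairs: in the conductor-like model of toluene the ranking comes out the same in 53, opposite in none, too close to call in 2; that count includes this pair.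

For a pair of the class that was not counted, take the difference as it stands in the gas phase and use that value in the conductor-like model of toluene: eight pairs out of ten stay within 0.5 kcal/mol; in 53 of the 55 ranked pairs the lower member stays the same; for a single reaction energy the median shift is 1.0 kcal/mol, two times the difference's 0.1 kcal/mol or more; the accuracy of the continuum model is not what these counts test.

Carried over unchanged, this pair's difference would be off by 0.2 kcal/mol, within the 0.5 kcal/mol allowed; the methyl member stays the lower member, in the gas phase and in the conductor-like model of toluene.

How often such an estimate holds was counted on some computed cases of the class; for further cases it may hold less often.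

With the geometries unchanged, a better level, ωB97M-V/def2-TZVP, gives gas-phase reaction energies of -54.4 kcal/mol for the methyl member and -50.1 kcal/mol for the oxazol-2-yl member.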